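What sits on the reacting atoms? In the diene `[CH2:6]=[CH:3][C:1](=[CH2:4])C(F)(F)F` the carbons C4, C1, C3 and C6 make up the chain, and C1 bears the trifluoromethyl group. In the alkene `[CH2:2]=[CH:5]C(=O)N(C)C` the dimethylamide group stands on C5, while C2 is a methylene end.

Which bonds must change? C6-C2 forms and C4-C5 forms, so a ring closes. C3-C1 rises to a double bond, while C6-C3, C1-C4 and C2-C5 drop to single bonds. The product is `CN(C)C(=O)[C@@H]1CCC=C(C(F)(F)F)C1`, and the reacting atoms form a ring of six atoms at the exo saddle point, with the amide carbonyl group s-cis to the reacting C2-C5 double bond.

How high would the climb be, judged from the structures alone? The forecaster reasoned that the trifluoromethyl group pulls electron density out of the diene. It reasoned that the amide is a weak acceptor, since the nitrogen lone pair feeds the carbonyl. The forecaster concluded that the electronic match of the two partners is mediocre. The barrier should therefore lie above that of a bare diene with a bare alkene, and the exo arrangement was expected to add a further penalty.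

What would the reaction energy be? The forecaster reasoned that two pi bonds become two sigma bonds in a ring closed at small cost. It thought that the two substituents change this only marginally.

A convention comes before any energy: what follows is electronic energy at ωB97M-V/def2-TZVP on geometries from B3LYP-D3(BJ)/def2-SVP in the gas phase wherever nothing else is named, with each barrier counted from the separated molecules.

How high is the climb? The saddle point stands at a 13.2 kcal/mol barrier in electronic energy above the separated molecules at ωB97M-V/def2-TZVP//B3LYP-D3(BJ)/def2-SVP in the gas phase. On this height, the blind forecast of 23.0 kcal/mol for the barrier in electronic energy above the separated molecules at ωB97M-V/def2-TZVP//B3LYP-D3(BJ)/def2-SVP in the gas phase came out 9.8 kcal/mol too high.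

Where does the product lie? The blind forecast of -40.0 kcal/mol for the reaction energy in electronic energy between the separate, relaxed molecules of the two sides at ωB97M-V/def2-TZVP//B3LYP-D3(BJ)/def2-SVP in the gas phase came out 10.7 kcal/mol too high.

What do other levels give for the same geometries? In the calculation, keeping the structures of the saddle point and of the minima on both sides as B3LYP-D3(BJ)/def2-SVP gave them, the barrier in electronic energy above the separated molecules in the gas phase is 6.8 kcal/mol at B3LYP-D3(BJ)/def2-SVP, 10.4 kcal/mol at B3LYP-D3(BJ)/def2-TZVP, 13.9 kcal/mol at ωB97X-D/def2-TZVP and 13.2 kcal/mol at ωB97M-V/def2-TZVP.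

For the triple-zeta basis with the same functional, set against B3LYP-D3(BJ)/def2-SVP, B3LYP-D3(BJ)/def2-TZVP//B3LYP-D3(BJ)/def2-SVP raises the barrier, counted from the separated molecules, by 3.6 kcal/mol, both in electronic energy in the gas phase. Set against B3LYP-D3(BJ)/def2-SVP, ωB97X-D/def2-TZVP//B3LYP-D3(BJ)/def2-SVP raises the barrier, counted from the separated molecules, by 7.0 kcal/mol, both in electronic energy in the gas phase.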